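The question is which bonds change in the step `FC(F)(F)[C:3]#[CH:9].c1ccc2c(c1)O[B:7]([Cl:1])O2>>FC(F)(F)/[C:3](=[CH:9]/[B:7]1Oc2ccccc2O1)[Cl:1]`, and what barrier it has. The alkyne `[CH:9]#[C:3]C(F)(F)F` has a trifluoromethyl group on C3 and a hydrogen on C9, and these two carbons are joined by the triple bond. In its partner `[Cl:1][B:7]1Oc2ccccc2O1`, B7 is bonded to Cl1 and to two oxygen atoms. The two oxygens close a five-membered ring with boron and two neighbouring carbons of a benzene ring. Both reactants are neutral as drawn.

As drawn, from left to right, this step is a haloboration of an alkyne, boron and the halogen adding to one side over four centres.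

Each end of the triple bond takes a different atom from the partner. At C9, the carbon with the hydrogen, the new bond C9-B7 forms. At C3, the carbon with the trifluoromethyl group, the new bond C3-Cl1 forms. B7-Cl1 breaks in the same step. In the product `FC(F)(F)/[C:3]([Cl:1])=[CH:9]/[B:7]1Oc2ccccc2O1`, C3 bears the trifluoromethyl group and Cl1, C9 bears the hydrogen and B7, and the neighbours of B7 are C9 and the two ring oxygens. C9-C3 is drawn there as a double bond, with Cl1 and B7 on the same side of it.

Gas phase, electronic energies, barriers from the separated molecules; the geometries come from B3LYP-D3(BJ)/def2-SVP. At B3LYP-D3(BJ)/def2-SVP this step's barrier is 28.4 kcal/mol, at ωB97M-V/def2-TZVP 35.2 kcal/mol: a move by +6.8 kcal/mol. Computed alike, 87 steps of its class show a median move of +4.5 kcal/mol; between +3.1 kcal/mol and +5.2 kcal/mol fall eight of ten moves: this step lies over the upper end of that span. For a next step computed alike, put the ωB97M-V/def2-TZVP barrier at the B3LYP-D3(BJ)/def2-SVP barrier plus the class's median, allowance 1.4 kcal/mol: it held in eight of ten or more of these steps. With nothing added this step's barriers at B3LYP-D3(BJ)/def2-SVP and at ωB97M-V/def2-TZVP lie 6.8 kcal/mol apart; the sum with the median, 32.9 kcal/mol, is 2.3 kcal/mol off, outside the allowance. The 87 steps counted do not include this step.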